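Which bonds change in this step as drawn, and where does the step stand in its class? In `C[O:5][C:1]Cc1cccnc1.C[SiH3:8]>>C[O:5][C@@H:1](Cc1cccnc1)[SiH2:8]C`, the reacting carbon C1 bears a methoxy group through O5 and a methylene group that leads to a pyridine ring, and the reacting silicon Si8 bears a methyl group and three hydrogens, H8 among them. As drawn, from left to right, this step is an insertion of a singlet carbene into the Si-H bond of a hydrosilane. The carbene `C[O:5][C:1]Cc1cccnc1` has two neighbours at C1, O5 and the methylene carbon. That methylene carbon is attached to the ring at a carbon one atom removed from the ring nitrogen. The ring has six atoms, five carbons and one nitrogen. The second reactant, `C[SiH3:8]`, is methylsilane. The product `C[O:5][C@@H:1](Cc1cccnc1)[SiH2:8]C` is one molecule that holds both partners. On this side C1-Si8 and C1-H8 are new bonds, and Si8-H8 is gone: H8 passes from Si8 to C1. C1 has four different substituents here, namely O5, the methylene carbon, Si8 and the former H8, and the drawing gives this centre a defined configuration. Si8 bears C1, its methyl group and two hydrogens.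

A reaction energy is the difference between the separate, relaxed molecules of the two sides; only the level of the energy changes: the geometries are those of B3LYP-D3(BJ)/def2-SVP; the energies are electronic, in the gas phase. From M06-2X/def2-TZVP to ωB97M-V/def2-TZVP this step's reaction energy goes from -66.8 kcal/mol to -64.7 kcal/mol; the shift is +2.1 kcal/mol. Over 39 counted steps of this class, the same change of level shifts the reaction energy by +1.9 kcal/mol in the median, by +1.4 kcal/mol to +2.4 kcal/mol in eight of ten; this step is among those counted and lies inside that span. As to a further step of the class, the class's rule gives its reaction energy at ωB97M-V/def2-TZVP as the one at M06-2X/def2-TZVP plus 1.9 kcal/mol, give or take 0.5 kcal/mol, that span's farthest reach from its median; it is the shift's spread that the margin measures: how near either level comes to the true value is another matter. For this step the rule yields -66.8 kcal/mol plus 1.9 kcal/mol, that is -64.9 kcal/mol, against -64.7 kcal/mol at ωB97M-V/def2-TZVP, 0.2 kcal/mol away, inside the margin.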